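Let us put the molecule on the board and stay for a while at the reactant end of the path: `C[Si](C)(C)[CH2:4][C:7](=O)[N:3]=[N+:1]=[N-:6]`. Reading from the left, a trimethylsilyl group is attached through its silicon to the methylene carbon C4. C4 is bonded to the carbonyl carbon C7, and C7 carries its oxygen and N3. From N3 a chain of three nitrogens runs on through N1, which bears the formal plus charge, to N6, which bears the formal minus charge.

Now the other side of the arrow. We write `C[Si](C)(C)CN=C=O` and, beside it, `N#N`. As drawn, from left to right, this step is a Curtius rearrangement.

Let us compare the two sides atom by atom. C4 is joined to C7 on the left and to N3 on the right, so C4-N3 is a new bond and C4-C7 breaks. N3 is joined to N1 on the left and stands apart from it on the right, so N3-N1 breaks as well. That makes two bonds that break and one that forms. C7-N3 rises to a double bond, and N1-N6 ends as the triple bond of the small molecule. The silicon group stays on C4 and the oxygen stays on C7. N3 has a part in three of the five changes, C4 and C7 in two each.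

So much can be read from the drawing, and it leaves questions open. Where on the path does the transition state lie? How high is the climb to it? Do the bonds change together or one after the other? And how do C4-N3, C4-C7 and N3-N1 stand at a point beyond the transition state?

We fix our terms for the walk. What follows is electronic energy at B3LYP-D3(BJ)/def2-SVP in the gas phase wherever nothing else is named, with each barrier counted from the minimum at the reactant end of the path. By bond order is meant the Wiberg bond order in the IAO basis.

Our walk starts at the reactant end, and the place to find is the saddle point. The transition state lies at 25% of the stretch of the path in which the bonds change. Judged by how far the bond changes have come, the transition state is early.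

Let us look at the three bonds there: the contact between C4 and N3, the bond from C4 to C7, and the bond from N3 to the rest of the nitrogen chain. 25% into the stretch of the path in which the bonds change, the electronic energy at B3LYP-D3(BJ)/def2-SVP in the gas phase stands at 36.3 kcal/mol above the minimum at the reactant end of the path; C4-N3 is 2.16 Å long (bond order 0.19), C4-C7 is 1.57 Å long (0.81), N3-N1 is 1.81 Å long (0.46).

How high is the climb, then? It comes out as a barrier of 36.3 kcal/mol in electronic energy above the minimum at the reactant end of the path at B3LYP-D3(BJ)/def2-SVP in the gas phase. Beside it stands a barrier of 27.9 kcal/mol in electronic energy above the minimum at the reactant end of the path at ωB97M-V/def2-TZVP//B3LYP-D3(BJ)/def2-SVP in the gas phase.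

Now the question about the bonds: together, or one after the other? Along the path the bonds change in one stage. As for the sequence, along the path N3-N1 changes before C4-N3, and along the path N3-N1 changes before C4-C7.

We walk on and read the same three bonds again. 77% into the stretch of the path in which the bonds change, the electronic energy at B3LYP-D3(BJ)/def2-SVP in the gas phase stands at 3.4 kcal/mol below the minimum at the reactant end of the path; C4-N3 is 1.66 Å long (bond order 0.78), C4-C7 is 1.96 Å long (0.16), N3-N1 is 2.53 Å long (0.01). At 77% of that stretch the path is not yet at its end: the energy there lies 37.5 kcal/mol above the minimum at the product end of the path. For the step as drawn, the calculation gives a reaction energy in electronic energy between the minima at the two ends of the path at B3LYP-D3(BJ)/def2-SVP in the gas phase that comes to -40.9 kcal/mol. For steps of this kind the more reliable ωB97M-V/def2-TZVP puts the reaction energy about 8 kcal/mol lower than B3LYP-D3(BJ)/def2-SVP does, which would make it about -49 kcal/mol for this step.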